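Look at what is drawn before you think about any energy. Here is the methyl member: `C[C:3]([CH:9]=[CH2:5])=[CH2:1].C[C:8](C=O)=[CH2:6]>>C[C:3]1=[CH:9][CH2:5][C@@:8](C)(C=O)[CH2:6][CH2:1]1`. The diene `[CH2:5]=[CH:9][C:3](=[CH2:1])C` carries its methyl group on C3, and the dienophile `[CH2:6]=[C:8](C)C=O` carries a methyl group and a formyl group on C8. Which bonds must form? C5-C8 and C1-C6, closing a ring of six atoms. The other member pairs the same dienophile with the diene `[CH2:5]=[CH:9][C:3](=[CH2:1])C(F)(F)F`, where a trifluoromethyl group stands on C3 in place of the methyl group. Where does that group sit relative to the reacting atoms? C3 gains no new bond of its own. It is bonded to C1, which does, so the change sits next to a reacting atom.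

What would you guess from the structures alone? The forecaster reasoned that the barrier should hang on how much electron density the diene can push into an electron-poor dienophile. The forecaster expected a methyl group on C3 to strengthen that push. It reasoned that a trifluoromethyl group would pull density out of the diene and make it a poorer partner. The forecaster concluded that the methyl member would have the lower barrier and guessed a size for the gap.

Before any energy, one convention: unless something else is named, an energy here is an electronic energy at ωB97M-V/def2-TZVP on geometries from B3LYP-D3(BJ)/def2-SVP in the gas phase and a barrier is counted from the separated molecules. Which member has the lower barrier? The blind forecast that the methyl member would have the lower barrier does not hold: the barrier in electronic energy above the separated molecules at ωB97M-V/def2-TZVP//B3LYP-D3(BJ)/def2-SVP in the gas phase for the methyl member, 20.6 kcal/mol, is higher than that for the trifluoromethyl member, 18.1 kcal/mol. The barrier in electronic energy above the separated molecules at ωB97M-V/def2-TZVP//B3LYP-D3(BJ)/def2-SVP in the gas phase of the trifluoromethyl member lies 2.5 kcal/mol below that of the methyl member. The blind forecast of 2.5 kcal/mol for the gap by which the methyl member would lie below the other, both barriers taken in electronic energy above the separated molecules at ωB97M-V/def2-TZVP//B3LYP-D3(BJ)/def2-SVP in the gas phase, came out 5.0 kcal/mol too large.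

Now look at each transition state. Charges are IAO charges and bond orders are Wiberg bond orders in the IAO basis, at B3LYP-D3(BJ)/def2-SVP. The group stands on C3, and C3 is bonded to C1. The bond to ask about next is C1-C6. At the transition state of the methyl member, C1-C6 is further along than C5-C8, and C1-C6 is further along than C5-C8 at the transition state of the trifluoromethyl member. How far along is the path at that point? The transition state is early in both members. And how evenly do the two bonds change, and what charge do their ends carry? The two members are about the same in the mean share of their change in bond order that the two forming bonds have made, the charge on C5, the charge on C1, the charge on C6 and the synchronicity, all at the transition state.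

So what differs? The carbon to watch is C8, the one bearing the formyl group. At that atom, the charge on C8 at the transition state of the methyl member, -0.04 e, is more negative than that at the transition state of the trifluoromethyl member, -0.01 e.

Where does each step end, once the ring is closed? The reaction energy in electronic energy between the separate, relaxed molecules of the two sides at ωB97M-V/def2-TZVP//B3LYP-D3(BJ)/def2-SVP in the gas phase for the trifluoromethyl member, -46.6 kcal/mol, is lower than that for the methyl member, -43.3 kcal/mol.

One last look, at the method that gave the geometries: the barrier in electronic energy above the separated molecules at B3LYP-D3(BJ)/def2-SVP in the gas phase for the trifluoromethyl member, 10.0 kcal/mol, is lower than that for the methyl member, 12.9 kcal/mol.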